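Start with the reaction as drawn for the cyclopropyl member: `C1CC1[N+:9](=[CH2:2])[O-:1].CC[C:4](C)=[CH2:5]>>CC[C@:4]1(C)[O:1][N:9](C2CC2)[CH2:2][CH2:5]1`. You can see that C2 and O1 both sit on N9, and that C2 carries nothing but hydrogens. On the alkene `[CH2:5]=[C:4](C)CC`, C4 bears a methyl and an ethyl group, while C5 is a bare methylene end. Two bonds form, C2-C5 and O1-C4, and they close a ring of five atoms.

What is changed? Look at the group on N9. The second member starts from `C=CC[N+:9](=[CH2:2])[O-:1]`, with an allyl group in the place of the cyclopropyl group of `[CH2:2]=[N+:9]([O-:1])C1CC1`. N9 gains no new bond, but it stands next to both C2 and O1, and each of those gains one. So the change sits right beside the reacting atoms.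

What would you forecast from the drawings alone? The forecaster reasoned that the methylene would insulate the allyl double bond from the nitrone. It thought the allyl group would behave like a plain alkyl group. The forecaster expected the bent ring bonds of the cyclopropyl group to donate into the nitrone. That donation should stabilize the dipolar reactant more than the transition state. It should also push the empty orbital of the nitrone up and weaken its interaction with the alkene. The forecaster concluded that the allyl member would have the lower barrier, and it guessed a figure for the gap.

Here the level is ωB97M-V/def2-TZVP//B3LYP-D3(BJ)/def2-SVP in the gas phase, energies are told in electronic energy and a barrier is measured from the separated molecules, save where something else is named. The members are compared by their endo transition states, and the exo ones are left out. On the order of the two members, the blind forecast that the allyl member would have the lower barrier holds: the barrier in electronic energy above the separated molecules at ωB97M-V/def2-TZVP//B3LYP-D3(BJ)/def2-SVP in the gas phase for the allyl member, 13.9 kcal/mol, is lower than that for the cyclopropyl member, 15.8 kcal/mol. Now for the size of the gap: the blind forecast of 1.3 kcal/mol for the gap by which the allyl member would lie below the other, both barriers taken in electronic energy above the separated molecules at ωB97M-V/def2-TZVP//B3LYP-D3(BJ)/def2-SVP in the gas phase, came out 0.6 kcal/mol too small, which counts as a hit. The barrier in electronic energy above the separated molecules at ωB97M-V/def2-TZVP//B3LYP-D3(BJ)/def2-SVP in the gas phase of the cyclopropyl member lies 1.9 kcal/mol above that of the allyl member.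

So what do you find when you put the two transition states side by side? Bond orders are Wiberg bond orders in the IAO basis and charges are IAO charges, at B3LYP-D3(BJ)/def2-SVP. How far along the path does each saddle point stand? The transition state is early in both members. And the two forming bonds, with the charges on the four atoms they join? The two members are about the same in the mean share of their change in bond order that the two forming bonds have made, the charge on C2, the charge on O1, the charge on C5, the charge on C4 and the synchronicity, all at the transition state.

Where does the step end? The reaction energy in electronic energy between the separate, relaxed molecules of the two sides at ωB97M-V/def2-TZVP//B3LYP-D3(BJ)/def2-SVP in the gas phase for the allyl member, -36.8 kcal/mol, and that for the cyclopropyl member, -36.2 kcal/mol, are about the same.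

One last pair of barriers closes the case: the barrier in electronic energy above the separated molecules at B3LYP-D3(BJ)/def2-SVP in the gas phase for the cyclopropyl member, 10.9 kcal/mol, is higher than that for the allyl member, 8.0 kcal/mol.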